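`[H]/N=[C:7](\C[C:3](=O)[NH:9]C)[NH:1]O`

Notes to self, on one step. C7 bears an imine nitrogen and N1, and N1 carries a hydroxyl group. C3 bears a carbonyl oxygen and N9, and N9 carries a methyl group. A single methylene joins C3 to C7. The step as drawn: `[H]/N=[C:7](\C[C:3](=O)[NH:9]C)[NH:1]O>>[H]/N=[C:7](\C[C:3](=O)[NH:1]O)[NH:9]C`. The imine stays on C7, the carbonyl oxygen stays on C3, and the methylene stays on both. What moves is the pair of nitrogens: N1-C7 breaks and N9-C3 breaks, while N1-C3 forms and N9-C7 forms. At the transition state the reacting atoms form a ring of four atoms.

The forecaster assumed both nitrogens to be partly bonded to both carbons at the saddle point. It reasoned that the methylene would complete a cage of two carbons and three one-atom bridges. It also reasoned that C3 and C7 would turn tetrahedral in the same region of the path. The forecaster inferred its figure for the barrier from that cage. For the sequence, the forecaster reasoned that N1-C3 should lead, like the first part of an addition to an amide. It expected N1-C7 to lengthen later. With the changes staggered like this, the forecaster expected a path in two stages, with N1-C3 forming in the first and the other three bonds changing in the second. The forecaster judged the reaction close to thermoneutral, and it expected a central transition state.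

Conventions for these notes: what follows is electronic energy at B3LYP-D3(BJ)/def2-SVP in the gas phase wherever nothing else is named, with each barrier counted from the minimum at the reactant end of the path. Also, by bond order is meant the Wiberg bond order in the IAO basis, by charge the IAO charge.

Start with N1 and N9 and where each stands relative to C3 and C7. 1% into the stretch of the path in which the bonds change, the electronic energy at B3LYP-D3(BJ)/def2-SVP in the gas phase stands at 19.2 kcal/mol above the minimum at the reactant end of the path; N1-C3 is 2.72 Å long (bond order 0.01), N9-C7 is 2.66 Å long (0.01), N9-C3 is 1.39 Å long (1.14), N1-C7 is 1.42 Å long (1.03).

Where along the stretch does the saddle point lie? The transition state comes at 57% of the stretch of the path in which the bonds change. The blind forecast that the transition state would be central holds: judged by how far the bond changes have come at the transition state, 47% on average (under 40% early, over 60% late), the transition state is central; the per cent of the stretch says where it lies on the way, which is another measure.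

How high is the saddle point? The calculation gives a barrier of 80.8 kcal/mol in electronic energy above the minimum at the reactant end of the path at ωB97M-V/def2-TZVP//B3LYP-D3(BJ)/def2-SVP in the gas phase. The path's own figure is a barrier of 81.7 kcal/mol in electronic energy above the minimum at the reactant end of the path at B3LYP-D3(BJ)/def2-SVP in the gas phase. The blind forecast of 58.0 kcal/mol for the barrier in electronic energy above the minimum at the reactant end of the path at B3LYP-D3(BJ)/def2-SVP in the gas phase was 23.7 kcal/mol too low.

Do the bonds change together or one after the other? Along the path N9-C3 changes before N1-C3, and along the path N9-C7 changes before N1-C7. So the forecaster's guess that N1-C3 would lead the whole sequence does not hold. The blind forecast that N1-C3 would change before N1-C7 along the path has the numbers leaning in its favour: those given below put N1-C3 ahead of N1-C7, though not by enough on every measure for a firm call. As for the shape of the path, the forecast that the path would run in two stages does not hold: the path runs in one stage.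

On to the two new bonds, N1-C3 and N9-C7, and the two old ones beside them. 75% into the stretch of the path in which the bonds change, the electronic energy at B3LYP-D3(BJ)/def2-SVP in the gas phase stands at 68.9 kcal/mol above the minimum at the reactant end of the path; N1-C3 is 1.64 Å long (bond order 0.72), N9-C7 is 1.46 Å long (0.93), N9-C3 is 2.33 Å long (0.10), N1-C7 is 1.68 Å long (0.63).

The point at 75% of that stretch is not the path's end: its energy stands 74.0 kcal/mol above the minimum at the product end of the path. The whole step comes out with a reaction energy of -5.1 kcal/mol in electronic energy between the minima at the two ends of the path at B3LYP-D3(BJ)/def2-SVP in the gas phase. At this level and between these minima, the step is more downhill than the forecaster's guess of close to thermoneutral.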